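`CC[C:5]([CH:7]=[CH2:2])=[CH2:9].O=C/[CH:1]=[CH:8]/Cl`

How high is the barrier, and how long are C2-C1 and C9-C8 at the transition state, when only the group on C5 of a diene is varied through seven members?

All seven members join a diene to the same partner, `O=C/C=C/Cl`, in one kind of reaction. The ethyl case can stand as the drawing for all of them: `CC[C:5]([CH:7]=[CH2:2])=[CH2:9].O=C/[CH:1]=[CH:8]/Cl>>CC[C:5]1=[CH:7][CH2:2][C@@H:1](C=O)[C@H:8](Cl)[CH2:9]1`. Two bonds form, C2-C1 and C9-C8, and nothing is drawn as breaking. C1-C8 drops to a single bond, C2-C7 drops to a single bond, C5-C9 drops to a single bond, and C7-C5 rises to a double bond. At the transition state the reacting atoms form a ring of six atoms, with C1, C2, C7, C5, C9 and C8 in turn around it. The partner brings two different carbons to this ring: C1 bears the formyl group and C8 bears the chlorine. The diene brings two methylene ends, C2 and C9, and between them the inner carbons C7 and C5. In the product the formyl group and the chlorine stand on neighbouring ring carbons.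

Only one place differs from member to member: the group on C5. C5 is joined directly to C9, while C7 lies between C5 and C2. The varied group is therefore attached to neither of the carbons that take up a new bond, and it stays on C5 in the product.

The drawn structures fall into three groups by the atom that joins the varied group to C5. That atom is carbon in the ethyl member `C=CC(=C)CC`, the methyl member `C=CC(=C)C`, the trifluoromethyl member `C=CC(=C)C(F)(F)F` and the cyclopropyl member `C=CC(=C)C1CC1`. Among these, the trifluoromethyl carbon carries three fluorines, and the cyclopropyl carbon belongs to a three-membered ring. That atom is oxygen in the acetoxy member `C=CC(=C)OC(C)=O` and the methoxy member `C=CC(=C)OC`: the acetoxy oxygen is bonded on to a carbonyl carbon, the methoxy oxygen to a methyl carbon. That atom is sulfur in the methylsulfonyl member `C=CC(=C)S(C)(=O)=O`, where the sulfur also carries two oxygens and a methyl group.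

Do these three groups stay apart once the barriers are in hand, or do members of different groups stand side by side? Barriers are counted from the separated molecules; unless something else is named they are given in electronic energy, in the gas phase, at ωB97M-V/def2-TZVP//B3LYP-D3(BJ)/def2-SVP. The barrier in electronic energy above the separated molecules at ωB97M-V/def2-TZVP//B3LYP-D3(BJ)/def2-SVP in the gas phase for the ethyl member, 16.6 kcal/mol, is higher than that for the methylsulfonyl member, 15.4 kcal/mol. Turning to the acetoxy and methyl members, the barrier in electronic energy above the separated molecules at ωB97M-V/def2-TZVP//B3LYP-D3(BJ)/def2-SVP in the gas phase for the methyl member, 17.1 kcal/mol, is higher than that for the acetoxy member, 15.7 kcal/mol. The next pair brings in the methoxy and trifluoromethyl groups: the barrier in electronic energy above the separated molecules at ωB97M-V/def2-TZVP//B3LYP-D3(BJ)/def2-SVP in the gas phase for the trifluoromethyl member, 16.8 kcal/mol, is higher than that for the methoxy member, 15.7 kcal/mol. That leaves a 15.9 kcal/mol barrier in electronic energy above the separated molecules at ωB97M-V/def2-TZVP//B3LYP-D3(BJ)/def2-SVP in the gas phase for the cyclopropyl member. The members span a range of 1.7 kcal/mol between the lowest and the highest value of the barrier in electronic energy above the separated molecules at ωB97M-V/def2-TZVP//B3LYP-D3(BJ)/def2-SVP in the gas phase in the series.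

The geometry of the saddle points comes next, and with it one convention: by bond order is meant the Wiberg bond order in the IAO basis, by charge the IAO charge, at B3LYP-D3(BJ)/def2-SVP. Where along the path do these saddle points stand? The transition state is early in all seven members. Which of the two new bonds has come further in each member? C2-C1 at the transition state of the ethyl member, 2.53 Å, is longer than C9-C8, 2.10 Å, and C2-C1 at the transition state of the methylsulfonyl member, 2.46 Å, is longer than C9-C8, 2.11 Å. Then C9-C8 at the transition state of the acetoxy member, 1.99 Å, is shorter than C2-C1, 2.68 Å, and C9-C8 at the transition state of the methyl member, 2.07 Å, is shorter than C2-C1, 2.57 Å. Further, C9-C8 at the transition state of the methoxy member, 2.07 Å, is shorter than C2-C1, 2.82 Å, and C9-C8 at the transition state of the trifluoromethyl member, 2.09 Å, is shorter than C2-C1, 2.49 Å. There remains one member: C9-C8 at the transition state of the cyclopropyl member, 2.07 Å, is shorter than C2-C1, 2.57 Å.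

Does the C2-C1 distance at the transition state go along with the barrier?

Among the seven members, in four of the six pairs that differ in both, the lower barrier in electronic energy above the separated molecules at ωB97M-V/def2-TZVP//B3LYP-D3(BJ)/def2-SVP in the gas phase goes with the longer C2-C1 distance at the transition state, in the other two with the shorter: the two do not go one way together; in two further pairs the barrier differs though that distance does not.

Next come the charges on C1, the carbon that bears the formyl group. How do they stand across the three kinds of attachment? The calculation places -0.21 e on C1 at the transition state of the ethyl member, -0.19 e on C1 at the transition state of the methylsulfonyl member and -0.22 e on C1 at the transition state of the acetoxy member. Beside these stand -0.21 e on C1 at the transition state of the methyl member, -0.25 e on C1 at the transition state of the methoxy member and -0.19 e on C1 at the transition state of the trifluoromethyl member. The seventh value is -0.22 e on C1 at the transition state of the cyclopropyl member.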